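How far along its path does the saddle point of this step lie, and where does that place it among the steps of its class? At the reactant end of the path, before any bond has started to change, two separate molecules are present, and the reaction as drawn is `C/[N+:1]([CH2-:9])=[CH:8]/C#N.CC(=O)O[CH:7]=[CH2:5]>>CC(=O)O[C@H:7]1[C@@H:8](C#N)[N:1](C)[CH2:9][CH2:5]1`. As drawn, from left to right, this step is a 1,3-dipolar cycloaddition of an azomethine ylide to an alkene.

The azomethine ylide is `C/[N+:1]([CH2-:9])=[CH:8]/C#N`. Its three-atom reacting unit runs from C9 through N1 to C8. C9 is a methylene end with a formal negative charge. N1 bears the formal positive charge and a methyl group, and a drawn double bond joins it to C8. C8 carries one hydrogen and the cyano group, so this group sits directly on a reacting carbon. The methyl group on N1 sits next to both reacting carbons of the ylide, C8 and C9.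

The alkene is `CC(=O)O[CH:7]=[CH2:5]`. Its C5 is a terminal methylene carbon with two hydrogens and no other group. Its C7 carries one hydrogen and the oxygen of an acetate ester, so an acetoxy group sits directly on the second reacting carbon of this partner.

Two bonds form, and each joins one molecule to the other. C8-C7 forms between the carbon with the cyano group and the carbon with the acetoxy group. C9-C5 forms between the two methylene carbons. No bond is drawn as breaking. C7-C5 drops to a single bond. C9-N1 is drawn as a single bond on both sides of the arrow, and the formal charges on C9 and N1 are gone from the drawn product.

That product is `CC(=O)O[C@H:7]1[C@@H:8](C#N)[N:1](C)[CH2:9][CH2:5]1`. Read around its five-membered ring, the atoms are N1, C8, C7, C5 and C9, and C9 closes the ring back to N1. N1 is now a neutral nitrogen with three single bonds to carbon, one of them to its methyl group. The cyano group stays on C8 and the acetoxy group stays on C7, so the two groups stand on neighbouring ring carbons. C5 and C9 are ring methylene carbons. The saddle point of this step has the exo shape.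

Counted from the complex of the two partners, the energies are electronic, at B3LYP-D3(BJ)/def2-SVP in the gas phase; how far a bond has come is measured by the share made of its change in Wiberg bond order from end to end of the path. The step has a barrier of 5.5 kcal/mol and a reaction energy of -44.6 kcal/mol. The saddle point has C8-C7 at 2.67 Å (bond order 0.20) and C9-C5 at 2.22 Å (bond order 0.36). On the mean the two forming bonds have come 27% of their way at the saddle point; the 258 steps of its class computed alike show a median of 27%, eight of ten between 20% and 30%: this step lies inside that span. Up to a reaction energy of -43.0 kcal/mol, their median, these steps make up the more downhill half, with saddle points at a median of 26%; the other half at 27%: within a point of each other: in this class the two halves do not part; this step is of the more downhill half. Three classes computed alike, in the order of their median reaction energies, each with that median and with the median of how far the bonds have come at its saddle points: this step's class, 258 steps: -43.0 kcal/mol, 27%; a cycloreversion of a primary ozonide to a carbonyl oxide and a carbonyl compound, 32 steps: -10.1 kcal/mol, 54%; a retro-Diels-Alder loss of an alkyne from a 7-oxanorbornadiene to a furan, 90 steps: +11.2 kcal/mol, 60%. A next step of this step's class has 7 points to allow for around the class's median: eight of ten or more of its steps keep within that. For steps of this kind the more reliable ωB97M-V/def2-TZVP puts the reaction energy about 9 kcal/mol lower than B3LYP-D3(BJ)/def2-SVP does, which would make it about -54 kcal/mol for this step. At ωB97M-V/def2-TZVP the median reaction energy for this step's class would be about -52 kcal/mol in place of -43.0 kcal/mol.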